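Before believing anything about this step, what can be trusted without a calculation? Only the drawings. In the ketene `CC(Cl)=[C:1]=[O:6]` the end carbon carries a methyl group and a chlorine atom, and next to that carbon stands C1, the central carbon, double-bonded to O6. In the ketene `CO[C:7](C)=[C:2]=O` the end carbon C7 carries a methoxy group and a methyl group, and next to it stands C2, the central carbon, which keeps its own oxygen.

Which atoms join? The drawing of `CO[C@:7]1(C)[C:2](=O)[O:6]/[C:1]1=C(/C)Cl` has C7 joined to C1 and C2 joined to O6. Two bonds form, C7-C1 and C2-O6. C7-C2 drops to a single bond, and C1-O6 drops to a single bond. The product as drawn holds a four-membered ring. The chlorine and a methyl group stay together on a carbon outside that ring.

As drawn, from left to right, this step is a [2+2] cycloaddition of two ketenes to a 4-alkylidene beta-lactone (the diketene type).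

What might one conclude from the structures alone? The forecaster reasoned, mistakenly, that the methoxy group should push electron density onto C7; that group donates towards C2, and it is the ketene oxygen that enriches C7. It reasoned that the chlorine should leave C1 strongly electrophilic. The forecaster expected attack of C7 on C1 to come first and O6 to swing round to C2 only after that contact. It reasoned that the first bond would carry the electronic reorganisation and that ring closure would be largely charge recombination. The forecaster expected the transition state to sit at a central point of the path. It expected a distinct second phase behind the saddle in which the ring closes, so that one transition state would lead into a path of two stages. The forecaster thought the match between the two ketenes should hold the barrier down, and it guessed a definite figure for that barrier above the complex.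

What has to be fixed before a height or a bond order means anything? A height needs a zero and a level, and a bond order needs a scheme. Energies are given in electronic energy at B3LYP-D3(BJ)/def2-SVP in the gas phase, unless something else is named, and a barrier is counted from the complex of the two partners. Charges are IAO charges and bond orders are Wiberg bond orders in the IAO basis.

Where do the atoms stand near the start of the stretch in which the bonds change? The two contacts to look at are C7-C1 and C2-O6. At 1% of the stretch of the path in which the bonds change the electronic energy at B3LYP-D3(BJ)/def2-SVP in the gas phase is 9.0 kcal/mol above the complex of the two partners, with C7-C1 at 2.51 Å (bond order 0.08), C2-O6 at 2.68 Å (0.02).

How high must the system go from the complex? The climb comes out as a barrier of 17.0 kcal/mol in electronic energy above the complex of the two partners at B3LYP-D3(BJ)/def2-SVP in the gas phase. Can one level be trusted alone? Beside it stands a barrier of 17.6 kcal/mol in electronic energy above the complex of the two partners at ωB97M-V/def2-TZVP//B3LYP-D3(BJ)/def2-SVP in the gas phase. For the height itself, the blind forecast of 18.0 kcal/mol for the barrier in electronic energy above the complex of the two partners at B3LYP-D3(BJ)/def2-SVP in the gas phase came out 1.0 kcal/mol too high, which counts as a hit.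

A claim about a saddle also needs a place on the path. Where does the summit stand, and what do the two contacts look like there? The transition state lies at 30% of the stretch of the path in which the bonds change. At 30% of the stretch of the path in which the bonds change the electronic energy at B3LYP-D3(BJ)/def2-SVP in the gas phase is 17.0 kcal/mol above the complex of the two partners, with C7-C1 at 1.97 Å (bond order 0.41), C2-O6 at 2.38 Å (0.12). The blind forecast that the transition state would be central does not hold: judged by how far the bond changes have come, the transition state is early.

Do the two new bonds change together, or one after the other? That question needs a measure at the saddle and a measure along the whole stretch. At the saddle, C7-C1 is further along than C2-O6 at the transition state. For the whole stretch, C7-C1 reaches half of its change at 34% of the stretch of the path in which the bonds change, and C2-O6 reaches half of its change at 60% of that stretch. On the sequence, the blind forecast that C7-C1 would change before C2-O6 along the path holds: along the path C2-O6 lags behind C7-C1.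

And the form of the profile as a whole? The forecast that the path would run in two stages does not hold: the path has a single stage.

One matter remains: where do the two contacts stand on the far side of the summit? At 75% of the stretch of the path in which the bonds change the electronic energy at B3LYP-D3(BJ)/def2-SVP in the gas phase is 12.2 kcal/mol below the complex of the two partners, with C7-C1 at 1.56 Å (bond order 0.89), C2-O6 at 1.58 Å (0.76). At 75% of that stretch the path is not yet at its end: the energy there lies 25.2 kcal/mol above the minimum at the product end of the path. The step has a reaction energy of -37.4 kcal/mol in electronic energy between the minima at the two ends of the path at B3LYP-D3(BJ)/def2-SVP in the gas phase.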